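`CC[N+:4](=[CH2:1])[O-:3].C[C:5](C(F)(F)F)=[CH2:2]`

Start with the ring of five atoms in which the bonds change: C1, N4, O3, C2 and C5. You can find all five of them in the reaction as drawn: `CC[N+:4](=[CH2:1])[O-:3].C[C:5](C(F)(F)F)=[CH2:2]>>CC[N:4]1[CH2:1][C@:5](C)(C(F)(F)F)[CH2:2][O:3]1`. As drawn, from left to right, this step is a 1,3-dipolar cycloaddition of a nitrone to an alkene.

Take the left-hand partner, `[CH2:1]=[N+:4]([O-:3])CC`, and read it atom by atom. C1 is a methylene end, joined by a double bond to N4. N4 carries the ethyl group and a formal positive charge, and O3, attached to N4, carries the formal negative charge. Now take the right-hand partner, `[CH2:2]=[C:5](C)C(F)(F)F`. C2 is its methylene end, and C5, at the other end of the double bond, bears a methyl group and a trifluoromethyl group.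

Next, compare these with the product, `CC[N:4]1[CH2:1][C@:5](C)(C(F)(F)F)[CH2:2][O:3]1`. Two bonds form, C1-C5 and O3-C2, and these two close the ring. C1-N4 drops to a single bond, and so does C5-C2. In the product, N4 is bonded to the ethyl group, to C1 and to O3, while C5 stands between C1 and C2 and keeps its methyl and trifluoromethyl groups. The transition state on this path is exo, with the methyl group as the reference.

You need two conventions before you walk along the path. Unless the sentence names something else, read every energy as electronic energy at B3LYP-D3(BJ)/def2-SVP in the gas phase and every barrier as measured from the complex of the two partners. The bond orders are of Wiberg's kind, in the IAO basis and the charges are IAO charges.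

Now turn to C1-C5 and O3-C2: once 51% of the stretch of the path in which the bonds change lies behind, the electronic energy at B3LYP-D3(BJ)/def2-SVP in the gas phase has come to 12.9 kcal/mol above the complex of the two partners; C1-C5 measures 2.21 Å (bond order 0.36), O3-C2 measures 2.04 Å (0.39).

Where does the transition state lie? 52% of the stretch of the path in which the bonds change lies before the transition state.

How high is the barrier you have to cross there? In the calculation, the climb comes out as a barrier of 12.9 kcal/mol above the complex of the two partners, in electronic energy at B3LYP-D3(BJ)/def2-SVP in the gas phase. Beside it stands a barrier of 16.0 kcal/mol above the complex of the two partners, in electronic energy at ωB97M-V/def2-TZVP//B3LYP-D3(BJ)/def2-SVP in the gas phase.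

How do you class that transition state? Judged by how far the bond changes have come, the transition state is early.

Do the two new bonds change in one go, or one after the other? Along the path O3-C2 and C1-C5 change together. O3-C2 and C1-C5 are about equally far along at the transition state.

By what point has each new bond made half of its change? C1-C5 has made half of its change by 60% of the stretch of the path in which the bonds change, and O3-C2 has made half of its change by 59% of that stretch. The path has a single stage.

Keep your eye on C1-C5 and O3-C2 as you go on: once 96% of the stretch of the path in which the bonds change lies behind, the electronic energy at B3LYP-D3(BJ)/def2-SVP in the gas phase has come to 12.8 kcal/mol below the complex of the two partners; C1-C5 measures 1.69 Å (bond order 0.88), O3-C2 measures 1.55 Å (0.89).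

At 96% of that stretch the path is not yet at its end: the energy there lies 10.3 kcal/mol above the minimum at the product end of the path. The calculation gives a reaction energy that comes to -23.1 kcal/mol between the minima at the two ends of the path, in electronic energy at B3LYP-D3(BJ)/def2-SVP in the gas phase.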